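The bond to break in `O=[N+]([O-])c1ccc([C@H:6]2[CH:7]=[CH:2][S:8]2)cc1>>O=[N+]([O-])c1ccc(/[CH:6]=[CH:7]/[CH:2]=[S:8])cc1` is S8-C6, and no new bond has to be made between atoms that start apart. The drawing also redistributes the rest of the ring. S8-C2 rises to a double bond, C7-C6 rises to a double bond, and C2-C7 drops to a single bond. The benzene ring with its nitro group stands on C6 on both sides of the arrow.

The reactant holds a four-membered ring with one sulfur atom in it, and the product is an open chain that ends in a carbon-sulfur double bond. The step drawn here, read from left to right, is a four-electron ring opening of a 2H-thiete.

The saddle point and the minima on both sides were optimised at B3LYP-D3(BJ)/def2-SVP, and every other level here is a single point on those geometries. How high is the barrier at each level, and how far does the number differ from one level to the next? For the energies, unless something else is named, an energy here is an electronic energy at B3LYP-D3(BJ)/def2-SVP in the gas phase and a barrier is counted from the reactant at its lowest located minimum.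

What does each single point do to the barrier? Take a new basis set alone to begin with: from B3LYP-D3(BJ)/def2-SVP to B3LYP-D3(BJ)/6-31G(d)//B3LYP-D3(BJ)/def2-SVP the barrier, counted from the reactant at its lowest located minimum, moves by 0.8 kcal/mol: the two values count as about the same; both barriers are in electronic energy in the gas phase. Next comes a new functional paired with a new basis set: from B3LYP-D3(BJ)/def2-SVP to PBE0-D3(BJ)/def2-TZVP//B3LYP-D3(BJ)/def2-SVP the barrier, counted from the reactant at its lowest located minimum, rises by 4.6 kcal/mol; both barriers are in electronic energy in the gas phase. A third functional then returns to the basis set of the optimisation: from B3LYP-D3(BJ)/def2-SVP to ωB97X-D/def2-SVP//B3LYP-D3(BJ)/def2-SVP the barrier, counted from the reactant at its lowest located minimum, rises by 6.7 kcal/mol; both barriers are in electronic energy in the gas phase. That functional stays for the last single point, on another basis set: from B3LYP-D3(BJ)/def2-SVP to ωB97X-D/6-311+G(d,p)//B3LYP-D3(BJ)/def2-SVP the barrier, counted from the reactant at its lowest located minimum, rises by 6.3 kcal/mol; both barriers are in electronic energy in the gas phase.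

What, then, are the barriers themselves, taken in the same order? The level of the optimisation gives a 16.3 kcal/mol barrier above the reactant at its lowest located minimum, in electronic energy at B3LYP-D3(BJ)/def2-SVP in the gas phase. Breaking S8-C6 on the basis set taken up next costs a 15.5 kcal/mol barrier above the reactant at its lowest located minimum, in electronic energy at B3LYP-D3(BJ)/6-31G(d)//B3LYP-D3(BJ)/def2-SVP in the gas phase. The calculation then has a 20.9 kcal/mol barrier above the reactant at its lowest located minimum, in electronic energy at PBE0-D3(BJ)/def2-TZVP//B3LYP-D3(BJ)/def2-SVP in the gas phase. The third functional brings a 23.0 kcal/mol barrier above the reactant at its lowest located minimum, in electronic energy at ωB97X-D/def2-SVP//B3LYP-D3(BJ)/def2-SVP in the gas phase. The last single point gives a 22.6 kcal/mol barrier above the reactant at its lowest located minimum, in electronic energy at ωB97X-D/6-311+G(d,p)//B3LYP-D3(BJ)/def2-SVP in the gas phase.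

Where does the open chain stand against the four-membered ring, level by level? The optimisation level puts the step at a reaction energy of -13.4 kcal/mol between the reactant and the product, each at its lowest located minimum, in electronic energy at B3LYP-D3(BJ)/def2-SVP in the gas phase. The new basis set brings a reaction energy of -14.3 kcal/mol between the reactant and the product, each at its lowest located minimum, in electronic energy at B3LYP-D3(BJ)/6-31G(d)//B3LYP-D3(BJ)/def2-SVP in the gas phase. Next in the sequence stands a reaction energy of -7.2 kcal/mol between the reactant and the product, each at its lowest located minimum, in electronic energy at PBE0-D3(BJ)/def2-TZVP//B3LYP-D3(BJ)/def2-SVP in the gas phase. The third functional has a reaction energy of -7.9 kcal/mol between the reactant and the product, each at its lowest located minimum, in electronic energy at ωB97X-D/def2-SVP//B3LYP-D3(BJ)/def2-SVP in the gas phase. The sequence closes with a reaction energy of -7.8 kcal/mol between the reactant and the product, each at its lowest located minimum, in electronic energy at ωB97X-D/6-311+G(d,p)//B3LYP-D3(BJ)/def2-SVP in the gas phase.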